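Which bonds change in `CC/[N:8]=[C:4](\c1ccoc1)[N:5](C)[C:2](C)=O>>CC[N:8](/[C:4](c1ccoc1)=[N:5]/C)[C:2](C)=O`, and how high is its barrier?

The bond to make is C2-N8 and the bond to break is C2-N5. As drawn, from left to right, this step is a 1,3-shift of an acyl group between the two nitrogens of an amidine.

Let us read the reactant from its left end. N8 carries an ethyl group and is joined to C4 by a double bond. C4 is the carbon between the two nitrogens: besides N8, it bears N5 through a single bond and a furan ring, attached through a ring carbon that has no bond to the ring oxygen. N5 has three neighbours: C4, the carbon of a methyl group, and C2. The acyl group here is an acetyl group: C2 holds a carbonyl oxygen and a methyl group, and its remaining bond runs to N5. N8, by contrast, has two neighbours as drawn, C4 and the ethyl carbon.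

Now the changes. Four atoms carry all of them: C2, N5, C4 and N8. C2-N8 forms and C2-N5 breaks, while C2 keeps its carbonyl oxygen and its methyl group. Between the nitrogens, N5-C4 rises to a double bond and C4-N8 drops to a single bond. No ring forms or opens in the drawn molecules.

In the product, `CC[N:8]([C:2](C)=O)/[C:4](=[N:5]/C)c1ccoc1`, N8 now bears the ethyl group, the acetyl group and C4, and N5 bears its methyl group and is double-bonded to C4, which still carries the furan ring.

Both barriers are electronic energies in the gas phase, counted from the reactant at its lowest located minimum, on geometries from B3LYP-D3(BJ)/def2-SVP. 29.1 kcal/mol at B3LYP-D3(BJ)/def2-SVP, 29.5 kcal/mol at B3LYP-D3(BJ)/def2-TZVP: this step's barrier moves by +0.4 kcal/mol between the two. For that change the class's median is +0.2 kcal/mol over 59 steps computed alike; eight of ten lie between -0.4 kcal/mol and +1.0 kcal/mol; this step lies inside that span. A small median move, +0.2 kcal/mol: what counts on a next step of this class computed alike is the allowance, 0.8 kcal/mol around the barrier at B3LYP-D3(BJ)/def2-SVP with the median added: it held in eight of ten or more of these steps. For this step the sum is 29.3 kcal/mol and the barrier at B3LYP-D3(BJ)/def2-TZVP 29.5 kcal/mol: 0.2 kcal/mol apart, within the allowance; without the median added the miss is 0.4 kcal/mol; this step is one of the 59 steps counted.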